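`Fc1ccc([C:3]#[N+:1][O-:8])cc1.CS[CH:4]=[CH2:5]>>CS[C@@H:4]1[O:8][N:1]=[C:3](c2ccc(F)cc2)[CH2:5]1`

`[CH:3]#[N+:1][O-:8].CS[CH:4]=[CH2:5]>>CS[C@H:4]1[O:8][N:1]=[CH:3][CH2:5]1`

One class holds both reactions shown: taken from left to right as drawn, either one is a 1,3-dipolar cycloaddition of a nitrile oxide to an alkene.

The one change between the two structures is the group on C3: the 4-fluorophenyl member carries a 4-fluorophenyl ring there, the hydrogen member a hydrogen. On the left-hand side of each reaction stand two molecules: the nitrile oxide, with the chain C3, N1, O8, where N1 bears a positive and O8 a negative formal charge, and the alkene, whose C4 bears a methylsulfanyl group and whose C5 is a methylene end. On the right-hand side stands one uncharged molecule with a ring of five atoms: O8, N1, C3, C5 and C4. In both members, two bonds are new on the right-hand side: C3-C5 forms and O8-C4 forms. The triple bond C3-N1 of the left-hand side is a double bond on the right-hand side, and C5-C4 drops to a single bond. The changed group stands directly on C3, one of the atoms whose bonds change, on the left-hand side and on the right-hand side alike. In the 4-fluorophenyl member the fluorine sits further off, on the ring carbon across from the one bonded to C3.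

Reaction energies are ranked with their signs, the more negative being the lower, and not ranked at 1.0 kcal/mol or less apart; either member's reaction energy is a difference between the separate, relaxed molecules of the two sides: right-hand side less left-hand side; the structures of reactants and products were optimised once, at B3LYP-D3(BJ)/def2-SVP, and both levels use them; neither the kind of energy nor the medium changes: each number is an electronic reaction energy in the gas phase. The reaction energies at B3LYP-D3(BJ)/def2-SVP are -45.3 kcal/mol (the 4-fluorophenyl member) and -44.1 kcal/mol (the hydrogen member); the difference comes to 1.2 kcal/mol, and the lower value belongs to the 4-fluorophenyl member. The 4-fluorophenyl member's reaction energy at B3LYP-D3(BJ)/def2-TZVP amounts to -40.6 kcal/mol, the hydrogen member's to -40.6 kcal/mol, one and the same value to the tenth: no lower member is named. The difference, the hydrogen member's reaction energy less the 4-fluorophenyl member's, is itself a reaction energy: that of a formal exchange, the hydrogen member's reaction run forwards and the 4-fluorophenyl member's run backwards. As the level changes, the 4-fluorophenyl member's reaction energy shifts by +4.7 kcal/mol, the hydrogen member's by +3.5 kcal/mol; with its sign, the difference is +1.2 kcal/mol before and 0.0 kcal/mol after the change, 1.2 kcal/mol apart. For this class the count runs over 865 pairs, which draw on 961 reactions: a pair's difference changes by a median of 0.5 kcal/mol, against 4.4 kcal/mol for a reaction energy alone, both as sizes; in eight pairs out of ten the change is 0.9 kcal/mol or less; a lower member can be named at B3LYP-D3(BJ)/def2-SVP in 624 pairs: at B3LYP-D3(BJ)/def2-TZVP the same member is lower in 541, the other in none, and the call is too close in 83; that count includes this pair. Looking ahead to the next pair of this class, the difference at B3LYP-D3(BJ)/def2-SVP is kept as the estimate at B3LYP-D3(BJ)/def2-TZVP, with 0.9 kcal/mol either way covering eight cases out of ten; in 541 of the 624 ranked pairs the lower member stays the same; single reaction energies are shifted at least twice as much, 4.4 kcal/mol against 0.5 kcal/mol in the median; whether either level is right in itself, these counts do not say. For this pair the rule is off by 1.2 kcal/mol, a miss outside the 0.9 kcal/mol that covers eight pairs in ten; the ranking that can be given at B3LYP-D3(BJ)/def2-SVP, with the 4-fluorophenyl member lower, is too close to call at B3LYP-D3(BJ)/def2-TZVP.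

How often such an estimate holds was counted on some computed cases of the class; for further cases it may hold less often.

On the same geometries the more reliable ωB97M-V/def2-TZVP gives reaction energies of -50.5 kcal/mol for the hydrogen member and -51.8 kcal/mol for the 4-fluorophenyl member. By those values the 4-fluorophenyl member has the lower reaction energy.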